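Start with the groups, read straight off the drawing: `COC(=O)C[N:3]=[N+:2]=[N-:8].C[C:7](CO)=[CH2:6]>>COC(=O)C[N:3]1[N:2]=[N:8][C@:7](C)(CO)[CH2:6]1`. The azide chain runs N3, N2, N8, with the formal plus charge on N2 and the formal minus charge on the end atom N8. N3 is the inner nitrogen that carries the substituent, a methylene group which in turn bears the methyl ester; the carbonyl of that ester stands one carbon away from N3. N8 carries nothing else. The other molecule is an allylic alcohol with a terminal alkene. Its double bond joins C6 to C7. C6 is a bare methylene end with two hydrogens and no other substituent. C7 carries a methyl group and a hydroxymethyl group, and the hydroxyl oxygen stands one carbon away from C7. The two molecules add across each other: N3-C6 forms at the unsubstituted end of the alkene, and N8-C7 forms at the substituted end. C6-C7 drops to a single bond, and N3-N2 drops to a single bond as well. What is new in the product is a five-membered ring of N3, N2, N8, C7 and C6 with no formal charges left on it; C7 now bears four non-hydrogen substituents and is a stereocentre, and C6 is a ring methylene between N3 and C7.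

Of this reaction's class 35 reactions are computed by us and summarised on a card (the numbers of one class's reactions, counted together); each is, as drawn, a 1,3-dipolar cycloaddition of an azide to an alkene; they all pair an azide with 1,1-dicyanoethene or a 1,1-disubstituted alkene; where a reaction has more than one path, the card counts the one that bonds the substituted carbon of the alkene to the terminal nitrogen of the azide. The level is ωB97M-V/def2-TZVP//B3LYP-D3(BJ)/def2-SVP in the gas phase, the energies are electronic, and a barrier counts from the separated molecules. Eight of ten barriers of the card lie between 15.1 kcal/mol and 22.0 kcal/mol; the median is 17.1 kcal/mol. On its own members, one left out at a time, the card's estimate errs by 2.6 kcal/mol on the mean and stays within two kcal/mol for 51% of them. For this reaction the estimate, the median of the other members, is 16.9 kcal/mol. For this reaction the calculation gives a barrier of 19.0 kcal/mol. That lies inside the span of the card's middle eight tenths. By 2.1 kcal/mol the estimate is too low: a miss about as large as the card's mean error, 2.6 kcal/mol. At the saddle point, in eight of ten of the card's reactions N3-C6 measures between 1.92 Å and 2.16 Å; the card's estimate is 2.04 Å, the calculated length 2.16 Å; in eight of ten of the card's reactions N8-C7 measures between 2.17 Å and 2.38 Å; the card's estimate is 2.27 Å, the calculated length 2.21 Å. Of the two forming bonds, estimate and calculation have the same one as the longer: N8-C7.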